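I start at the reactant end of the path, with the structures as drawn: `CC[C:2](C(=O)OC)=[N+:7]=[N-:8].C1COC([C:6]#[CH:1])O1>>CC[C@:2]1(C(=O)OC)[N:7]=[N:8][C:6](C2OCCO2)=[CH:1]1`. As drawn, from left to right, this step is a 1,3-dipolar cycloaddition of a diazo compound to an alkyne. Now the atoms, one at a time. In the diazo compound, C2 carries an ethyl group and a methyl ester group. C2 is double-bonded to N7, and N7 is double-bonded to N8. N7 bears a positive formal charge and N8 a negative one. In the alkyne, C1 carries the terminal hydrogen. C6 carries the other substituent. That substituent is a five-membered ring with two oxygen atoms. The ring with the two oxygens stays on C6.

I compare the two sides of the drawing. C2-C1 forms. N8-C6 forms. The product holds a new five-membered ring. Going round it I meet C2, N7, N8, C6 and C1. The product drawing carries no formal charges. C2-N7 drops to a single bond. C1-C6 is triple in the alkyne and double in the product. C2 ends with four single bonds: to N7, to C1, to the ethyl group and to the ester group. The ester group and the ethyl group stay on C2.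

That is all the drawing gives me. Now I need the path. The conventions come next: the level is B3LYP-D3(BJ)/def2-SVP in the gas phase, the energies are given in electronic energy and a barrier is counted from the complex of the two partners, unless something else is named. For the bonds, the charges are IAO charges and the bond orders are of Wiberg's kind, in the IAO basis. The path has a single stage.

The atoms to watch are C2 and C1 on one side, N8 and C6 on the other. I hold on to those two pairs. Once 24% of the stretch of the path in which the bonds change lies behind, the electronic energy at B3LYP-D3(BJ)/def2-SVP in the gas phase has come to 19.1 kcal/mol above the complex of the two partners; C2-C1 measures 2.32 Å (bond order 0.20), N8-C6 measures 2.35 Å (0.18).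

Where does the transition state lie? 33% of the stretch of the path in which the bonds change lies before the transition state. How high is that saddle point? The climb comes out as a 20.2 kcal/mol barrier in electronic energy above the complex of the two partners at B3LYP-D3(BJ)/def2-SVP in the gas phase. Right beside it stands a 20.9 kcal/mol barrier in electronic energy above the complex of the two partners at ωB97M-V/def2-TZVP//B3LYP-D3(BJ)/def2-SVP in the gas phase. How far have the two forming bonds come there? At the transition state the two forming bonds stand, on average, at 28% of their change in bond order; under 40% counts as early and over 60% as late, so it is early; the per cent of the stretch measures something else, the place on the way.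

I turn to the descent, and to C2 with C1 and N8 with C6 once more. Once 77% of the stretch of the path in which the bonds change lies behind, the electronic energy at B3LYP-D3(BJ)/def2-SVP in the gas phase has come to 9.2 kcal/mol below the complex of the two partners; C2-C1 measures 1.70 Å (bond order 0.87), N8-C6 measures 1.81 Å (0.79). From the point at 77% of that stretch the energy has 31.5 kcal/mol yet to fall to the minimum at the product end of the path. The calculation gives a reaction energy that comes to -40.7 kcal/mol in electronic energy between the minima at the two ends of the path at B3LYP-D3(BJ)/def2-SVP in the gas phase.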